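`C/[CH:9]=[CH:2]/[CH:5]=[CH2:4].O=C[C:6](Br)=[CH2:8]`

Let us draw the ring in which the bonds change: C4, C5, C2, C9, C8 and C6, six atoms, closed between the diene `C=C/C=C/C` and the bromo aldehyde `C=C(Br)C=O`. With labels the whole step is `C/[CH:9]=[CH:2]/[CH:5]=[CH2:4].O=C[C:6](Br)=[CH2:8]>>C[C@H:9]1[CH:2]=[CH:5][CH2:4][C@@:6](Br)(C=O)[CH2:8]1`. Two bonds form, C4-C6 and C9-C8. C4-C5 drops to a single bond, C2-C9 drops to a single bond, and C6-C8 drops to a single bond. C5-C2 rises to a double bond. The diene is s-cis at the saddle point, and the approach is endo. C6 carries the bromine and the aldehyde group; C9 carries the methyl group.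

Now to our questions. How high is the barrier? And which number do we mean when we say that word?

We fix a convention: energies are given in electronic energy at ωB97M-V/def2-TZVP//B3LYP-D3(BJ)/def2-SVP in the gas phase, unless something else is named, and a barrier is counted from the separated molecules. In that convention the saddle point shows a 15.8 kcal/mol barrier in electronic energy above the separated molecules at ωB97M-V/def2-TZVP//B3LYP-D3(BJ)/def2-SVP in the gas phase.

We walk along the kinds of energy. With vibrations in their ground states we have a 17.7 kcal/mol barrier in electronic energy with zero-point energy above the separated molecules at ωB97M-V/def2-TZVP//B3LYP-D3(BJ)/def2-SVP in the gas phase. Next on the board comes a 17.0 kcal/mol barrier in enthalpy above the separated molecules at ωB97M-V/def2-TZVP//B3LYP-D3(BJ)/def2-SVP in the gas phase. The step after that is the one we underline, and the calculation gives a 30.8 kcal/mol barrier in free energy (harmonic, 1 atm) above the separated molecules at ωB97M-V/def2-TZVP//B3LYP-D3(BJ)/def2-SVP in the gas phase. On the geometry's own level, going from electronic energy to free energy (harmonic, 1 atm) at B3LYP-D3(BJ)/def2-SVP in the gas phase raises the barrier, counted from the separated molecules, by 15.0 kcal/mol.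

What about the soft vibrations? In the treatment after Grimme, the entropy of each vibration is placed between that of a harmonic oscillator and that of a free rotor, sliding toward the rotor as the vibration softens, while zero-point energy and enthalpy remain harmonic. Treated this way we find a 31.4 kcal/mol barrier in free energy (low modes after Grimme, 1 atm) above the separated molecules at ωB97M-V/def2-TZVP//B3LYP-D3(BJ)/def2-SVP in the gas phase. Changing the standard state, we write a 29.5 kcal/mol barrier in free energy (low modes after Grimme, 1 M) above the separated molecules at ωB97M-V/def2-TZVP//B3LYP-D3(BJ)/def2-SVP in the gas phase, and for the harmonic version a 28.9 kcal/mol barrier in free energy (harmonic, 1 M) above the separated molecules at ωB97M-V/def2-TZVP//B3LYP-D3(BJ)/def2-SVP in the gas phase.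

What do other levels say on the same geometries? Side by side: keeping the structures of the saddle point and of the minima on both sides as B3LYP-D3(BJ)/def2-SVP gave them, the barrier in electronic energy above the separated molecules in the gas phase is 8.9 kcal/mol at B3LYP-D3(BJ)/def2-SVP, 15.0 kcal/mol at M06-2X/def2-TZVP, 16.6 kcal/mol at ωB97X-D/def2-TZVP and 15.8 kcal/mol at ωB97M-V/def2-TZVP. As shifts, going from B3LYP-D3(BJ)/def2-SVP to M06-2X/def2-TZVP//B3LYP-D3(BJ)/def2-SVP, in electronic energy in the gas phase, raises the barrier, counted from the separated molecules, by 6.1 kcal/mol, and going from B3LYP-D3(BJ)/def2-SVP to ωB97X-D/def2-TZVP//B3LYP-D3(BJ)/def2-SVP, in electronic energy in the gas phase, raises the barrier, counted from the separated molecules, by 7.7 kcal/mol.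

Finally we change the medium. For acetonitrile, going from the gas phase to the SMD (solvation model based on density) continuum model of acetonitrile at B3LYP-D3(BJ)/def2-SVP, in electronic energy, moves the barrier, counted from the separated molecules, by 0.8 kcal/mol, which counts as about the same. For toluene, going from the gas phase to the SMD (solvation model based on density) continuum model of toluene at B3LYP-D3(BJ)/def2-SVP, in electronic energy, moves the barrier, counted from the separated molecules, by 0.5 kcal/mol, which counts as about the same.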